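Student: If I quote a barrier for this cycloaddition, how far does the number depend on the level that I name beside it?

Tutor: Let us look at the molecules before any number. The azide `N#CC[N:9]=[N+:4]=[N-:3]` carries a methylene group on N9, and that methylene group bears a cyano group. N9 is joined to N4, which has the formal positive charge, and N4 is joined to the terminal N3, which has the formal negative charge. The alkyne `COB(OC)[C:6]#[CH:1]` has a hydrogen on C1 and a boron atom on C6, and the boron holds two methoxy groups. In the product `COB(OC)[c:6]1[n:3][n:4][n:9](CC#N)[cH:1]1` the substituted nitrogen is attached to the carbon with the hydrogen, and the terminal nitrogen to the carbon with the boron. Two bonds form: N9-C1 is a new bond, and N3-C6 is a new bond as well. At the saddle point the reacting atoms form a ring of five atoms. That saddle point and the minima on both sides of it were optimised at B3LYP-D3(BJ)/def2-SVP in the gas phase; every other level is a single point on those geometries.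

Now your question splits in two. How high is the barrier at each level? And what does the step release at each of them?

A convention comes before the energies: energies are given in electronic energy at B3LYP-D3(BJ)/def2-SVP in the gas phase, unless something else is named, and a barrier is counted from the complex of the two partners. For the climb from the complex to the saddle point, on the geometries optimised at B3LYP-D3(BJ)/def2-SVP, the saddle point's and those of the minima on both sides, the barrier in electronic energy above the complex of the two partners in the gas phase comes to 16.7 kcal/mol at B3LYP-D3(BJ)/def2-SVP, 22.9 kcal/mol at M06-2X/def2-TZVP, 15.9 kcal/mol at PBE0-D3(BJ)/def2-SVP and 20.8 kcal/mol at ωB97X-D/6-311+G(d,p).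

The reaction energies are a separate matter. At the geometry's own level the calculation finds a reaction energy of -61.4 kcal/mol in electronic energy between the minima at the two ends of the path at B3LYP-D3(BJ)/def2-SVP in the gas phase. Next stands a reaction energy of -60.5 kcal/mol in electronic energy between the minima at the two ends of the path at M06-2X/def2-TZVP//B3LYP-D3(BJ)/def2-SVP in the gas phase. Then comes a reaction energy of -71.5 kcal/mol in electronic energy between the minima at the two ends of the path at PBE0-D3(BJ)/def2-SVP//B3LYP-D3(BJ)/def2-SVP in the gas phase. The fourth value is a reaction energy of -63.9 kcal/mol in electronic energy between the minima at the two ends of the path at ωB97X-D/6-311+G(d,p)//B3LYP-D3(BJ)/def2-SVP in the gas phase.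

What remains is each barrier set against that of the geometry's own level, in the same order. Going from B3LYP-D3(BJ)/def2-SVP to M06-2X/def2-TZVP//B3LYP-D3(BJ)/def2-SVP, in electronic energy in the gas phase, raises the barrier, counted from the complex of the two partners, by 6.3 kcal/mol. Going from B3LYP-D3(BJ)/def2-SVP to PBE0-D3(BJ)/def2-SVP//B3LYP-D3(BJ)/def2-SVP, in electronic energy in the gas phase, moves the barrier, counted from the complex of the two partners, by 0.8 kcal/mol, which counts as about the same. Going from B3LYP-D3(BJ)/def2-SVP to ωB97X-D/6-311+G(d,p)//B3LYP-D3(BJ)/def2-SVP, in electronic energy in the gas phase, raises the barrier, counted from the complex of the two partners, by 4.2 kcal/mol.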